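Let us stand at the reactant end of the path, where both partners are still whole, and simply read what is drawn. One partner is `C=C[C:2]#[N+:4][O-:3]`, a vinyl group on a carbon, C2, that carries a triple bond to a positively charged nitrogen, N4, which in turn holds a negatively charged oxygen, O3. The other partner is `COC(=O)[C:8](CO)=[CH2:7]`, an alkene whose methylene end is C7 and whose inner carbon, C8, bears both the methyl ester group and the hydroxymethyl group. The product is `C=C[C:2]1=[N:4][O:3][C@@:8](CO)(C(=O)OC)[CH2:7]1`, a five-membered ring.

Now we go round that ring on the board. C2-C7 forms. O3-C8 forms. C2-N4 drops to a double bond, and C7-C8 drops to a single bond. So the three atoms C2, N4 and O3 of one partner and the two alkene carbons of the other make up the ring, and C8 ends up as a carbon with four different neighbours. At the transition state the reacting atoms form a ring of five atoms, with the ester carbonyl group s-cis to the reacting C7-C8 double bond.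

What do we want to know as we walk along? How high is the climb? Where on the path does the saddle point lie? And do the two new bonds come in at one pace, or one after the other?

We fix our conventions before any value goes on the board: the level is B3LYP-D3(BJ)/def2-SVP in the gas phase and the energies are given in electronic energy, unless something else is named; a barrier is counted from the complex of the two partners. For the bonds, by bond order is meant the Wiberg bond order in the IAO basis, by charge the IAO charge.

We look at the two gaps that have to close, carbon to carbon and oxygen to carbon, near the start of the stretch: at 3% of the stretch of the path in which the bonds change the electronic energy at B3LYP-D3(BJ)/def2-SVP in the gas phase is 11.9 kcal/mol above the complex of the two partners, with C2-C7 at 2.52 Å (bond order 0.07), O3-C8 at 2.67 Å (0.04).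

Next we ask for the top of the profile. The calculation gives a 15.9 kcal/mol barrier in electronic energy above the complex of the two partners at B3LYP-D3(BJ)/def2-SVP in the gas phase. Beside it, on the same geometries, stands an 18.0 kcal/mol barrier in electronic energy above the complex of the two partners at ωB97M-V/def2-TZVP//B3LYP-D3(BJ)/def2-SVP in the gas phase. As to where that top sits, the transition state lies at 27% of the stretch of the path in which the bonds change.

Then the question of pace. Each new bond has its own midpoint, and these we can write side by side: C2-C7 is half changed at 39% of that stretch, and O3-C8 is half changed at 61% of that stretch. As for the sequence, along the path C2-C7 changes before O3-C8.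

What is left is the product end. There we look again at the same two contacts, now as ring bonds, and at where the energy has arrived: at 98% of the stretch of the path in which the bonds change the electronic energy at B3LYP-D3(BJ)/def2-SVP in the gas phase is 26.8 kcal/mol below the complex of the two partners, with C2-C7 at 1.52 Å (bond order 0.98), O3-C8 at 1.64 Å (0.79).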